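`C[C:9](=[O:6])/[CH:4]=[C:3](/C1OCCO1)[CH3:1]>>C/[C:9]([OH:6])=[CH:4]/[C:3](C1OCCO1)=[CH2:1]`

`CO/[C:3]([CH3:1])=[CH:4]/[C:9](C)=[O:6]>>CO[C:3](=[CH2:1])/[CH:4]=[C:9](/C)[OH:6]`

Read from left to right, both reactions drawn here are of one class: each is a [1,5] sigmatropic shift of hydrogen from a methyl group, cis to the carbonyl group, to the oxygen of an enone or enal, giving a dienol.

One group separates the two structures: C3 carries a 1,3-dioxolan-2-yl group in the 1,3-dioxolan-2-yl member and a methoxy group in the methoxy member. The rest of the two reactants is drawn alike. Each has the double bond C3-C4, joined through C9 to the carbonyl oxygen O6; C9 also bears a methyl group, and C3 bears the methyl carbon C1, which holds H1. The 1,3-dioxolan-2-yl group is a saturated ring of five atoms, three carbons and two oxygens, attached through the carbon between its two oxygens. The methoxy group is attached through its oxygen. The same bonds change in both members: H1-C1 breaks and H1-O6 forms. In the same step C3-C4 drops to a single bond, C1-C3 rises to a double bond, C9-O6 drops to a single bond and C4-C9 rises to a double bond. The varied group therefore stands on an atom of the changing chain, next to C1, the atom that loses H1, and its own bond to C3 is drawn single on both sides. Each product is a dienol, with a methylene end at C1 and a hydroxyl group at C9, formed by O6 and H1.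

The kind of energy and the level stay the same throughout: electronic energy, at B3LYP-D3(BJ)/def2-SVP; gaps of 1.0 kcal/mol or less are left uncalled; no structure is optimised anew in the solvent model: the geometries are the gas-phase ones; either member's barrier starts from the reactant at its lowest located minimum.

For the 1,3-dioxolan-2-yl member the barrier in the gas phase is 28.7 kcal/mol, for the methoxy member it is 27.3 kcal/mol: the methoxy member has the lower barrier, by 1.4 kcal/mol.

In a conductor-like polarizable continuum model of toluene the barrier is 29.3 kcal/mol for the 1,3-dioxolan-2-yl member and 27.9 kcal/mol for the methoxy member: the methoxy member has the lower barrier, by 1.4 kcal/mol.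

The barriers move by +0.6 kcal/mol for the 1,3-dioxolan-2-yl member and by +0.6 kcal/mol for the methoxy member between the gas phase and the conductor-like model of toluene: taken as the methoxy member's barrier less the 1,3-dioxolan-2-yl member's, the gap is -1.4 kcal/mol before the change and after, the same to the tenth.

For the 93 pairs counted in this class, which 86 reactions make up, the median size of a barrier's move is 0.6 kcal/mol, that of a gap's move 0.1 kcal/mol; 0.2 kcal/mol or less is the move of eight gaps in ten; of the 36 pairs whose gap is called in the gas phase, the order in the conductor-like model of toluene is the same in 32, the reverse in none and too close to call in 4; this pair is one of those counted.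

As for a further pair of this class, take the gap in the gas phase as the estimate of the gap in the conductor-like model of toluene, usually to within 0.2 kcal/mol; a barrier by itself moves by 0.6 kcal/mol in the median, at least twice as far as a gap (0.1 kcal/mol); these numbers are on the change of medium alone, not on how true the continuum model is.

The gap of this pair moves by 0.0 kcal/mol, which lies within the 0.2 kcal/mol that covers eight cases of ten; the pair's order holds: the methoxy member has the lower barrier in the gas phase and in the conductor-like model of toluene.

How often such an estimate holds was counted on some computed cases of the class; for further cases it may hold less often.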